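Notes for later, kept plain. Reactant end of the path: two separate molecules, `[CH2-:1][N+:9]#[C:7]c1ccc(F)cc1` and `[CH:2]#[C:3]C(C)C`. Take `[CH2-:1][N+:9]#[C:7]c1ccc(F)cc1` atom by atom. C7 carries the benzene ring, which has fluorine para to C7, and C7 is triple-bonded to N9. N9 bears the formal plus charge and is joined to C1, a methylene end with the formal minus charge. The chain C7, N9, C1 is the reacting unit of this molecule. Now `[CH:2]#[C:3]C(C)C`: C2 is the terminal alkyne carbon and holds one hydrogen, while C3 is the inner alkyne carbon and holds the isopropyl group.

The step as drawn: `Fc1ccc([C:7]#[N+:9][CH2-:1])cc1.CC(C)[C:3]#[CH:2]>>CC(C)[C:3]1=[CH:2][C:7](c2ccc(F)cc2)=[N:9][CH2:1]1`. As drawn, from left to right, this step is a 1,3-dipolar cycloaddition of a nitrile ylide to an alkyne.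

Reading the right-hand side: two bonds form, C7-C2 and C1-C3. The drawn product holds a five-membered ring with one nitrogen in it. In that ring C7 keeps the aryl group and has a double bond to N9, C2 has a double bond to C3, and C1 is a methylene group between N9 and C3. The drawn product carries zero formal charges.

Conventions for everything below: here the level is B3LYP-D3(BJ)/def2-SVP in the gas phase, energies are told in electronic energy and a barrier is measured from the complex of the two partners, save where something else is named. Also, bond orders are Wiberg bond orders in the IAO basis and charges are IAO charges.

Atoms to watch along the path: C7 with C2, and C1 with C3. The point at 3% of the stretch of the path in which the bonds change has an electronic energy at B3LYP-D3(BJ)/def2-SVP in the gas phase of 8.3 kcal/mol above the complex of the two partners, with 2.67 Å for C7-C2 (bond order 0.07), 2.87 Å for C1-C3 (0.06).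

Where does the transition state lie? 28% of the stretch of the path in which the bonds change lies before the transition state.

How high is the climb to it? The calculation finds a barrier that comes to 11.3 kcal/mol in electronic energy above the complex of the two partners at B3LYP-D3(BJ)/def2-SVP in the gas phase. Beside that stands a barrier that comes to 13.3 kcal/mol in electronic energy above the complex of the two partners at ωB97M-V/def2-TZVP//B3LYP-D3(BJ)/def2-SVP in the gas phase.

How far have the bond changes come at the transition state? Judged by how far the bond changes have come at the transition state, 19% on average (under 40% early, over 60% late), the transition state is early; the per cent of the stretch says where it lies on the way, which is another measure. For the record of its shape, the path runs in one stage.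

Back to the same two atom pairs, C7 with C2 and C1 with C3, at the other edge of the stretch. The point at 98% of the stretch of the path in which the bonds change has an electronic energy at B3LYP-D3(BJ)/def2-SVP in the gas phase of 57.6 kcal/mol below the complex of the two partners, with 1.70 Å for C7-C2 (bond order 0.98), 1.54 Å for C1-C3 (0.99).

The point at 98% of that stretch is not the path's end: its energy stands 31.6 kcal/mol above the minimum at the product end of the path. The calculation gives a reaction energy that comes to -89.2 kcal/mol in electronic energy between the minima at the two ends of the path at B3LYP-D3(BJ)/def2-SVP in the gas phase.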